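I start with the two drawings. Hydrogen member: `[CH:8]#[N+:9][CH2-:1].CC[C:7](C1CC1)=[O:6]>>CC[C@@:7]1(C2CC2)[CH:8]=[N:9][CH2:1][O:6]1`. Methyl member: `C[C:8]#[N+:9][CH2-:1].CC[C:7](C1CC1)=[O:6]>>CC[C@:7]1(C2CC2)[C:8](C)=[N:9][CH2:1][O:6]1`. The ketone is the same in both. Its carbonyl carbon C7 carries an ethyl group and a cyclopropyl ring, and O6 is its oxygen. The other molecule is a chain of three atoms, C8, N9 and C1. N9 has a formal positive charge, and C1, a methylene end, has a formal negative one. The two members differ at one place: C8 bears hydrogen in one and methyl in the other.

Now the bonds. C8-C7 forms. C1-O6 forms in the same step. C7-O6 drops to a single bond, and C8-N9 drops from a triple to a double bond. The product has a five-membered ring with one oxygen and one nitrogen in it. So the group I changed sits directly on an atom that gets a new bond. That gives me my questions. What happens to the barrier? What happens to C8-C7, the bond at the changed atom? And what happens to C1-O6, at the other end of the chain?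

I take the barrier now. Unless the sentence names something else, read every energy as electronic energy at ωB97M-V/def2-TZVP on geometries from B3LYP-D3(BJ)/def2-SVP in the gas phase and every barrier as measured from the separated molecules. With that settled, I compare the two members: from the hydrogen member to the methyl member the barrier in electronic energy above the separated molecules at ωB97M-V/def2-TZVP//B3LYP-D3(BJ)/def2-SVP in the gas phase goes down by 2.4 kcal/mol, from 6.6 kcal/mol to 4.2 kcal/mol.

Next I go to the two transition states. By bond order is meant the Wiberg bond order in the IAO basis, by charge the IAO charge, at B3LYP-D3(BJ)/def2-SVP. Where on the path do they sit? The transition state is early in both members. I look at C8-C7 now, the bond at the atom that carries the group. The two members are about the same in the C8-C7 distance, the charge on C7 and the charge on O6, all at the transition state. That leaves C8 itself. The charge on C8 at the transition state of the hydrogen member, -0.07 e, is more negative than that at the transition state of the methyl member, 0.09 e.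

I move along the chain to C1-O6. C1-O6 at the transition state of the hydrogen member, 2.38 Å, is shorter than that bond at the transition state of the methyl member, 2.44 Å. Which of the two new bonds has come further in each member? At the transition state of the hydrogen member, C1-O6 is less advanced than C8-C7, and at the transition state of the methyl member, C8-C7 is further along than C1-O6. What charge sits on the methylene end? I find -0.12 e on C1 at the transition state of the hydrogen member and -0.14 e on C1 at the transition state of the methyl member.

Where does the step end? The reaction energy in electronic energy between the separate, relaxed molecules of the two sides at ωB97M-V/def2-TZVP//B3LYP-D3(BJ)/def2-SVP in the gas phase for the hydrogen member, -54.5 kcal/mol, is higher than that for the methyl member, -58.2 kcal/mol.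

And the barrier beside the C1-O6 distance at the transition state?

In this pair the lower barrier in electronic energy above the separated molecules at ωB97M-V/def2-TZVP//B3LYP-D3(BJ)/def2-SVP in the gas phase goes with the longer C1-O6 distance at the transition state.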